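Start with what the two paths have in common. You begin from one pair of molecules on both of them: `CCC[N-:4]/[N+:8](C)=[N:3]/C` and `FC(F)(F)[C:6]#[CH:9]`. Read the nitrogen chain atom by atom. N4 carries the propyl group and a formal negative charge. N8, in the middle, carries a methyl group and a formal positive charge. N3, doubly bonded to N8, carries the other methyl group. In the partner molecule, C6 bears the trifluoromethyl group, C9 bears the hydrogen, and a triple bond joins the two carbons.

What must happen to these atoms? Each end of the chain takes one of the two carbons, so two new bonds form and a five-membered ring closes. That ring holds N4, N8, N3, C6 and C9 on either path. N3-N8 drops to a single bond, and the triple bond between C6 and C9 ends as a double bond. Notice what stays in place: the propyl group on N4, the methyl groups on N3 and N8, the hydrogen on C9.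

Where, then, is the fork? It lies in which end of the chain meets which carbon. On path 1, N3-C9 forms and N4-C6 forms: `CCC[N-:4]/[N+:8](C)=[N:3]/C.FC(F)(F)[C:6]#[CH:9]>>CCC[N:4]1[N:8](C)[N:3](C)[CH:9]=[C:6]1C(F)(F)F`. In the product, `CCC[N:4]1[C:6](C(F)(F)F)=[CH:9][N:3](C)[N:8]1C`, the carbon bearing the trifluoromethyl group is bonded to the nitrogen bearing the propyl group. On path 2 the pairing is crossed, with N3-C6 and N4-C9 as the new bonds: `CCC[N-:4]/[N+:8](C)=[N:3]/C.FC(F)(F)[C:6]#[CH:9]>>CCC[N:4]1[N:8](C)[N:3](C)[C:6](C(F)(F)F)=[CH:9]1`. In this product, `CCC[N:4]1[CH:9]=[C:6](C(F)(F)F)[N:3](C)[N:8]1C`, the carbon bearing the trifluoromethyl group is bonded to N3, a nitrogen bearing a methyl group. At each transition state the five reacting atoms form a ring.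

That leaves you two open questions. How high is the barrier on each path? And how do the two transition states compare?

Now to the energies: the level is ωB97M-V/def2-TZVP//B3LYP-D3(BJ)/def2-SVP in the gas phase and the energies are given in electronic energy, unless something else is named; a barrier is counted from the separated molecules. How high, then, are the two barriers? The barrier in electronic energy above the separated molecules at ωB97M-V/def2-TZVP//B3LYP-D3(BJ)/def2-SVP in the gas phase on path 2, 12.0 kcal/mol, and that on path 1, 11.9 kcal/mol, are about the same. Set against each other, the barrier in electronic energy above the separated molecules at ωB97M-V/def2-TZVP//B3LYP-D3(BJ)/def2-SVP in the gas phase of path 1 and that of path 2 lie 0.1 kcal/mol apart, which counts as about the same. Can you name one path from these figures? Path 1 and path 2 lie too close to name a winner.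

What about the two rings you drew, the products at the end of each path? The reaction energy in electronic energy between the separate, relaxed molecules of the two sides at ωB97M-V/def2-TZVP//B3LYP-D3(BJ)/def2-SVP in the gas phase on path 2, -60.2 kcal/mol, and that on path 1, -60.8 kcal/mol, are about the same.

Now look inside the transition states. By bond order is meant the Wiberg bond order in the IAO basis, by charge the IAO charge, at B3LYP-D3(BJ)/def2-SVP. How far along the way are the reacting atoms at the saddle point? The transition state is early in both paths. And how do the forming bonds and the two nitrogen ends compare from one path to the other? The two paths are about the same in the mean share of their change in bond order that the two forming bonds have made, the charge on N3, the charge on N4 and the synchronicity, all at the transition state.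

What differs by construction is which carbon meets which nitrogen end. You can read the charges on the two carbons at each saddle point, taking C9 and then C6 each time. The calculation finds a charge of -0.16 e on C9 at the transition state of path 1, beside a charge of -0.14 e on C6. With the pairing crossed, the optimised structure has a charge of -0.17 e on C9 at the transition state of path 2, beside a charge of -0.13 e on C6.

One further pair of barriers remains for you to read: the barrier in electronic energy above the separated molecules at B3LYP-D3(BJ)/def2-SVP in the gas phase on path 2, 7.0 kcal/mol, and that on path 1, 7.3 kcal/mol, are about the same.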